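`C[CH2:9][O:8][CH:6]=O`

Bonds to keep straight for this step: C6-H9 forms, C9-H9 breaks, C6-O8 breaks, and C9-O8 rises to a double bond. The starting ester is `C[CH2:9][O:8][CH:6]=O`. In it C9 carries H9 and a methyl group and is tied to O8, and O8 in turn is tied to the formyl carbon C6. The hydrogen H9 has to travel from C9 across to C6 while O8 lets go of C6. What comes out is `C[CH:9]=[O:8]` and `O=[CH2:6]`, so one molecule gives two fragments, each with a carbonyl group.

At the saddle point the reacting atoms H9, C9, O8 and C6 form a ring of four atoms.

Questions for myself. How high is the barrier for this hydrogen transfer? What does the splitting cost between the two ends of the path? And what do the other levels give for the same quantities?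

Convention for everything below: the level is B3LYP-D3(BJ)/def2-SVP in the gas phase and the energies are given in electronic energy, unless something else is named; a barrier is counted from the minimum at the reactant end of the path. The saddle point and the minima on both sides were optimised at that level, and every other level is a single point on those structures.

Starting with the geometry's own level, the calculation gives a barrier in electronic energy above the minimum at the reactant end of the path at B3LYP-D3(BJ)/def2-SVP in the gas phase that comes to 75.0 kcal/mol. For the fragmentation itself there is a reaction energy in electronic energy between the minima at the two ends of the path at B3LYP-D3(BJ)/def2-SVP in the gas phase that comes to 28.2 kcal/mol.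

Next level by name. The single points yield a barrier in electronic energy above the minimum at the reactant end of the path at M06-2X/def2-TZVP//B3LYP-D3(BJ)/def2-SVP in the gas phase that comes to 78.0 kcal/mol. As for the shift, set against B3LYP-D3(BJ)/def2-SVP, M06-2X/def2-TZVP//B3LYP-D3(BJ)/def2-SVP raises the barrier, counted from the minimum at the reactant end of the path, by 3.0 kcal/mol, both in electronic energy in the gas phase. The two ends of the path are separated by a reaction energy in electronic energy between the minima at the two ends of the path at M06-2X/def2-TZVP//B3LYP-D3(BJ)/def2-SVP in the gas phase that comes to 29.8 kcal/mol.

Third level, same triple-zeta basis set. Here the result is a barrier in electronic energy above the minimum at the reactant end of the path at ωB97M-V/def2-TZVP//B3LYP-D3(BJ)/def2-SVP in the gas phase that comes to 76.2 kcal/mol. For the two ends of the path I note a reaction energy in electronic energy between the minima at the two ends of the path at ωB97M-V/def2-TZVP//B3LYP-D3(BJ)/def2-SVP in the gas phase that comes to 28.2 kcal/mol. As for the shift, set against B3LYP-D3(BJ)/def2-SVP, ωB97M-V/def2-TZVP//B3LYP-D3(BJ)/def2-SVP raises the barrier, counted from the minimum at the reactant end of the path, by 1.1 kcal/mol, both in electronic energy in the gas phase.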